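For the step `Br[C:6]#[N+:8][O-:5].CN(C)[C:7]#[C:1]C>>CN(C)[c:7]1[o:5][n:8][c:6](Br)[c:1]1C`, which bonds change, what stands at the reacting atoms, and where does its barrier lie among the steps of its class?

C6-C1 and O5-C7 have to be made, and no pair of bonded atoms comes apart as drawn. As drawn, from left to right, this step is a 1,3-dipolar cycloaddition of a nitrile oxide to an alkyne. The nitrile oxide is `[O-:5][N+:8]#[C:6]Br`, an open chain in which C6 carries the bromine and a triple bond to N8, while N8, with a formal positive charge, is bonded to O5, with a formal negative charge. The alkyne is `C[C:1]#[C:7]N(C)C`, whose triple bond joins C7 to C1; neither of these two carbons carries a hydrogen. The new feature of the product `C[c:1]1[c:6](Br)[n:8][o:5][c:7]1N(C)C` is a five-membered ring of O5, N8, C6, C1 and C7. C6-N8 and C1-C7, triple bonds in the reactants, are double bonds of that ring in its drawn form. In the ring, C6 bears the bromine, C1 a methyl group and C7 the dimethylamino group, and the formal charges on N8 and O5 are gone.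

Counted from the complex of the two partners: electronic energies, gas phase, geometries from B3LYP-D3(BJ)/def2-SVP throughout. -0.2 kcal/mol: by so much this step's barrier moves from B3LYP-D3(BJ)/def2-SVP, 7.8 kcal/mol, to B3LYP-D3(BJ)/def2-TZVP, 7.6 kcal/mol. In its class the 37 steps computed alike have a median move of +0.3 kcal/mol; eight of ten of those steps lie between -0.3 kcal/mol and +0.9 kcal/mol: this step lies inside that span. In the median the class hardly moves, by +0.3 kcal/mol: what matters is the allowance; the B3LYP-D3(BJ)/def2-TZVP barrier of a next step computed alike is estimated from its B3LYP-D3(BJ)/def2-SVP barrier by adding the class's median, and 0.6 kcal/mol is the allowance: the sum lay that near in eight of ten or more of the steps counted. With no median added, this step's two barriers, 7.8 kcal/mol and 7.6 kcal/mol, are 0.2 kcal/mol apart; counting the median in, the sum is 8.1 kcal/mol, the distance 0.5 kcal/mol: within the allowance; on this step the median added makes the miss larger, not smaller. The 37 steps counted include this step.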